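`C[N-:4][N+:6]#[C:2]C(F)(F)F.Fc1cc(F)cc([C:7]#[N:9])c1`

A methyl group sits on N4 and a trifluoromethyl group on C2 in the reaction as drawn, `C[N-:4][N+:6]#[C:2]C(F)(F)F.Fc1cc(F)cc([C:7]#[N:9])c1>>C[n:4]1[n:6][c:2](C(F)(F)F)[n:9][c:7]1-c1cc(F)cc(F)c1`. As drawn, from left to right, this step is a 1,3-dipolar cycloaddition of a nitrile imine to a nitrile. The nitrile imine `C[N-:4][N+:6]#[C:2]C(F)(F)F` is a chain of three atoms, N4, N6 and C2, with the methyl group and the trifluoromethyl group at its two ends. N4 bears a formal negative charge and is joined to N6 by a single bond. N6 bears a formal positive charge and is joined to C2 by a triple bond. The nitrile `[N:9]#[C:7]c1cc(F)cc(F)c1` carries its cyano group on a benzene ring: C7 is bonded to a ring carbon and, by a triple bond, to N9, a terminal atom with no further substituent. Two fluorine atoms stand on the benzene ring, each meta to the ring carbon that bears C7. The reacting atoms are the two ends of the chain and the two atoms of the cyano group. Two bonds form: C2-N9 joins the carbon that bears the trifluoromethyl group to the nitrogen of the cyano group, and N4-C7 joins the nitrogen that bears the methyl group to the carbon of the cyano group. C2-N6 and N9-C7, each drawn triple in its reactant, are ring bonds in the product. The product `C[n:4]1[n:6][c:2](C(F)(F)F)[n:9][c:7]1-c1cc(F)cc(F)c1` is a neutral triazole, and what is new in it is the five-membered ring: N4 now bears the methyl group and two ring bonds, C2 the trifluoromethyl group, and C7 the difluorophenyl group. B3LYP-D3(BJ)/def2-SVP for energies, geometries and harmonic frequencies alike, ideal gases at 298.15 K and 1 atm each; in this class two molecules meet at the saddle point, and barriers count from the separated molecules. The Gibbs free energy of activation is the electronic barrier plus the changes in zero-point energy and thermal enthalpy, plus the entropy term, which is minus the temperature times the change in entropy. This step's barrier: 4.0 kcal/mol in electronic energy, 17.6 kcal/mol in free energy; the correction is +13.6 kcal/mol. At the saddle point the two partners travel and tumble as one body; the free motion that is lost shows in the entropy term, +13.3 kcal/mol by itself. Four in five of 39 counted steps of the class show a correction from +12.2 kcal/mol to +14.0 kcal/mol, median +13.2 kcal/mol; this step's correction lies inside that range. A margin of 1.0 kcal/mol around the electronic barrier plus 13.2 kcal/mol took in at least four in five of these steps: keep it for a further step. On this step the rule predicts 17.2 kcal/mol, the calculation finds 17.6 kcal/mol, 0.4 kcal/mol away, inside the margin.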